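We begin with the ring of atoms in which the bonds change, and we put the whole step on the board so that we can read that ring off the structures: `CCC[C:8]([CH:1]=[CH2:6])=[CH2:7].O=[N+]([O-])[CH:5]=[CH2:2]>>CCC[C:8]1=[CH:1][CH2:6][CH2:2][C@@H:5]([N+](=O)[O-])[CH2:7]1`. Let us walk round the drawn product. From C8 we pass C1, C6, C2, C5 and C7, and C7 is joined back to C8, so a ring of six carbons closes. The nitro group stands on C5 and the propyl chain on C8. C6-C2 forms, and C7-C5 forms. C1-C8 rises to a double bond, while C6-C1, C8-C7 and C2-C5 each drop to a single bond. The step drawn here, read from left to right, is a Diels-Alder reaction.

At the saddle point the reacting atoms form a ring of six atoms, and the shape is endo, with the nitro group as the reference. The saddle point and the minima on both sides are optimised at B3LYP-D3(BJ)/def2-SVP in the gas phase, and every other level is a single point on those geometries. So we have some open questions on the board. How high is the barrier at each level? How far does the number differ from level to level? And what does the reaction energy come to?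

Let us fix our convention: what follows is electronic energy at B3LYP-D3(BJ)/def2-SVP in the gas phase, with each barrier counted from the separated molecules, wherever nothing else is named. The calculation finds a barrier of 6.4 kcal/mol above the separated molecules, in electronic energy at B3LYP-D3(BJ)/def2-SVP in the gas phase. Next on the board we write a barrier of 15.5 kcal/mol above the separated molecules, in electronic energy at B3LYP/6-31G(d)//B3LYP-D3(BJ)/def2-SVP in the gas phase. Another line carries a barrier of 4.7 kcal/mol above the separated molecules, in electronic energy at PBE0-D3(BJ)/def2-SVP//B3LYP-D3(BJ)/def2-SVP in the gas phase. The closing line holds a barrier of 10.3 kcal/mol above the separated molecules, in electronic energy at M06-2X/6-311+G(d,p)//B3LYP-D3(BJ)/def2-SVP in the gas phase.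

Now we turn to the other end of the step, with the two reactants on one side and the ring on the other. The computed step carries a -53.5 kcal/mol reaction energy between the separate, relaxed molecules of the two sides, in electronic energy at B3LYP-D3(BJ)/def2-SVP in the gas phase. Beside it we write a -44.6 kcal/mol reaction energy between the separate, relaxed molecules of the two sides, in electronic energy at B3LYP/6-31G(d)//B3LYP-D3(BJ)/def2-SVP in the gas phase. Then comes a -63.8 kcal/mol reaction energy between the separate, relaxed molecules of the two sides, in electronic energy at PBE0-D3(BJ)/def2-SVP//B3LYP-D3(BJ)/def2-SVP in the gas phase. The column closes with a -53.3 kcal/mol reaction energy between the separate, relaxed molecules of the two sides, in electronic energy at M06-2X/6-311+G(d,p)//B3LYP-D3(BJ)/def2-SVP in the gas phase.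

We return to the barriers and take the differences from the geometry's own level, in the same order of levels. Line by line, set against B3LYP-D3(BJ)/def2-SVP, B3LYP/6-31G(d)//B3LYP-D3(BJ)/def2-SVP raises the barrier, counted from the separated molecules, by 9.1 kcal/mol; both barriers are in electronic energy in the gas phase. On the next line, set against B3LYP-D3(BJ)/def2-SVP, PBE0-D3(BJ)/def2-SVP//B3LYP-D3(BJ)/def2-SVP lowers the barrier, counted from the separated molecules, by 1.7 kcal/mol; both barriers are in electronic energy in the gas phase. On the closing line, set against B3LYP-D3(BJ)/def2-SVP, M06-2X/6-311+G(d,p)//B3LYP-D3(BJ)/def2-SVP raises the barrier, counted from the separated molecules, by 3.9 kcal/mol; both barriers are in electronic energy in the gas phase.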